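Let us start with what is on the board. On the left we have `O=[C:7]=[CH:8]Br` and `c1csc([CH:5]=[O:2])c1`. In the first molecule, C8 carries a bromine and a hydrogen, and it is doubly bonded to C7, which also bears a doubly bonded oxygen. In the second, C5 carries a hydrogen and the thienyl ring, and it is doubly bonded to O2. The bromine and the thienyl ring therefore sit directly on the two carbons that have to meet. The whole change can be written as `O=[C:7]=[CH:8]Br.c1csc([CH:5]=[O:2])c1>>O=[C:7]1[C@H:8](Br)[C@@H:5](c2cccs2)[O:2]1`. Two bonds form, C8-C5 and C7-O2. C8-C7 drops to a single bond, and C5-O2 drops to a single bond. The drawn lactone has a four-membered ring. The outer oxygen stays on C7 as the carbonyl, while C8 and C5 each keep their hydrogen and their group.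

Here is the fork. Both paths make the same bonds from the same two molecules, and we tell them apart by where the two groups end up. One path ends at the trans lactone `O=C1O[C@H](c2cccs2)[C@H]1Br`, and the other ends at the cis lactone `O=C1O[C@H](c2cccs2)[C@@H]1Br`. In the trans lactone, bromine and thienyl stand on opposite sides of the ring; in the cis lactone, they stand on the same side.

Before any energy goes up, let us hear what a forecaster made of these structures. The forecaster reasoned that the bromine on C8 would tend to lie over the thienyl ring as the two molecules meet. The forecaster judged that a compact bromine over a flat ring would cost little, and it reasoned that the contact would bring a small gain. That arrangement should deliver the cis lactone. The trans arrangement should give up that contact and should push the thienyl ring nearer the carbonyl oxygen. The forecaster expected that the cis lactone path would have the lower barrier. The forecaster reasoned that the groups were small, and it expected that only a narrow gap would separate the two barriers.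

What follows is electronic energy at ωB97M-V/def2-TZVP on geometries from B3LYP-D3(BJ)/def2-SVP in the gas phase wherever nothing else is named, with each barrier counted from the separated molecules. For the two barriers side by side, the blind forecast that the cis lactone path would have the lower barrier does not hold: the barrier in electronic energy above the separated molecules at ωB97M-V/def2-TZVP//B3LYP-D3(BJ)/def2-SVP in the gas phase on the cis lactone path, 20.6 kcal/mol, is higher than that on the trans lactone path, 17.2 kcal/mol. As to the size of the separation, the blind forecast of 1.2 kcal/mol for the gap by which the cis lactone path would lie below the other, both barriers taken in electronic energy above the separated molecules at ωB97M-V/def2-TZVP//B3LYP-D3(BJ)/def2-SVP in the gas phase, came out 4.6 kcal/mol too large.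

Setting the two transition states next to each other, the trans lactone path is favoured over the cis lactone path, of the paths computed, and the barrier in electronic energy above the separated molecules at ωB97M-V/def2-TZVP//B3LYP-D3(BJ)/def2-SVP in the gas phase of the cis lactone path lies 3.4 kcal/mol above that of the trans lactone path.

What do these two saddle points look like from the inside? The bond orders are of Wiberg's kind, in the IAO basis, at B3LYP-D3(BJ)/def2-SVP, and with that on the board we take up C8-C5 and C7-O2 on each path. We begin on the trans side, where at the transition state of the trans lactone path, C7-O2 is further along than C8-C5. Over on the cis side, C7-O2 is further along than C8-C5 at the transition state of the cis lactone path. Where on the path do the two saddle points stand? The transition state is early in both paths. How do the two paths compare, bond by bond? The two paths are about the same in the mean share of their change in bond order that the two forming bonds have made, the share of its change in bond order that C8-C5 has made, the share of its change in bond order that C7-O2 has made and the synchronicity, all at the transition state.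

Next we go to the far end of each path, the two lactones themselves. The reaction energy in electronic energy between the separate, relaxed molecules of the two sides at ωB97M-V/def2-TZVP//B3LYP-D3(BJ)/def2-SVP in the gas phase on the trans lactone path, -31.9 kcal/mol, and that on the cis lactone path, -31.0 kcal/mol, are about the same.

We close the board with the barriers on the geometries' own footing: the barrier in electronic energy above the separated molecules at B3LYP-D3(BJ)/def2-SVP in the gas phase on the trans lactone path, 10.0 kcal/mol, is lower than that on the cis lactone path, 13.0 kcal/mol.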